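The bonds that have to be made and broken carry their atom labels in the reaction as drawn: `CC[CH:2]=[N+:1]=[N-:7].CCS(=O)(=O)[C:4]#[N:5]>>CCS(=O)(=O)[C:4]1=[N:5][N:7]=[N:1][C@@H:2]1CC`. The step drawn here, read from left to right, is a 1,3-dipolar cycloaddition of a diazo compound to a nitrile. Two bonds form, C2-C4 and N7-N5, and no bond breaks outright. In the diazo compound, C2 carries one hydrogen and an ethyl group and is double-bonded to N1, which bears the formal plus charge; N7, at the end of the chain, bears the formal minus charge. In the nitrile, the cyano carbon C4 is triple-bonded to N5 and single-bonded to the sulfur of a sulfonyl group, and that sulfur also holds two oxygens and an ethyl group. The product is a five-membered ring with no formal charges, and its atoms run C2, C4, N5, N7, N1. C2-N1 drops to a single bond. C4-N5, a triple bond in the nitrile, is one of the ring's two double bonds, and N1-N7 is the other. In the ring, C4 bears the sulfonyl group. C2 bears the ethyl group and its hydrogen, and it is a stereocentre, drawn as one configuration. One set of geometries, optimised at B3LYP-D3(BJ)/def2-SVP, serves both levels; the energies are electronic, in the gas phase; each reaction energy is taken between the separate, relaxed molecules of the two sides. This step's reaction energy reads -25.3 kcal/mol at M06-2X/def2-TZVP and -29.2 kcal/mol at ωB97M-V/def2-TZVP: a shift of -3.9 kcal/mol. For this class (63 counted steps), shifts run from -5.3 kcal/mol to -3.9 kcal/mol in eight cases of ten, with a median of -4.5 kcal/mol; this step, one of those counted, lies at the upper end of that span. For a further step of this class, the class's rule gives that step's reaction energy at ωB97M-V/def2-TZVP as the one at M06-2X/def2-TZVP less 4.5 kcal/mol, allowing 0.8 kcal/mol (how far that span reaches from its median); such a margin covers the move from one level to the other and says nothing of the error left at the second. Applied to this step, the rule turns -25.3 kcal/mol into -29.8 kcal/mol (less 4.5 kcal/mol); the value computed at ωB97M-V/def2-TZVP is -29.2 kcal/mol; the two values lie 0.6 kcal/mol apart, inside the margin.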